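`[H]/N=[CH:4]\C.[H]/N=[C:8](/C)[N:1](N)N`

Both reacting carbons sit in imines and each carries a methyl group, with a hydrogen as the other group on C4 and a nitrogen, N1, as the other group on C8: `[H]/N=[CH:4]\C.[H]/N=[C:8](/C)[N:1](N)N>>[H]/N=[C:8](C)\[C:4](C)=N\[H].N[NH:1]N`. The class of this step gathers steps that start from two molecules, drawn from a public data set and recomputed alike, in each of which, as here, a carbon-carbon bond forms, a hydrogen-nitrogen bond forms, a carbon-hydrogen bond breaks and a carbon-nitrogen bond breaks. The class takes in which changing bonds share an atom and leaves out all else in a structure; in size the members go up to 10 non-hydrogen atoms.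

One partner is the imine of acetaldehyde, whose nitrogen carries a hydrogen. Its imine carbon is C4, and the hydrogen on that carbon is H4. The other partner is also an imine with a hydrogen on its nitrogen. Its N1 is an amine nitrogen carrying two amino groups, with a nitrogen-nitrogen bond to each, and it has no hydrogen of its own as drawn. In this step C8-C4 forms and N1-H4 forms, while C4-H4 breaks and N1-C8 breaks. At the saddle point C4, H4, N1 and C8 make up a ring of four atoms. New in one product is the carbon-carbon bond between C8 and C4, which joins two imine carbons, each with its methyl group. New in the other is the hydrogen on N1, which now stands at the centre of a chain of three nitrogens, with no bond to carbon.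

Geometries from B3LYP-D3(BJ)/def2-SVP; on them electronic energies in the gas phase, barriers from the separated molecules. -1.0 kcal/mol: by so much this step's barrier moves from M06-2X/def2-TZVP, 71.1 kcal/mol, to ωB97M-V/def2-TZVP, 70.1 kcal/mol. In its class, 130 steps computed alike, the same change comes to 0.0 kcal/mol in the median and to between -0.9 kcal/mol and +0.5 kcal/mol in eight of ten: this step lies under the lower end of that span. In the median the class hardly moves, by 0.0 kcal/mol: what matters is the allowance; take the barrier at M06-2X/def2-TZVP of a next step computed alike and add the median of its class; the barrier at ωB97M-V/def2-TZVP should lie within 0.9 kcal/mol of that: of the steps counted, eight of ten or more bear that out. On this step itself the barrier at M06-2X/def2-TZVP lies 1.0 kcal/mol from the one at ωB97M-V/def2-TZVP; the median added brings it to 71.1 kcal/mol, 1.0 kcal/mol away: outside the allowance. This step is itself among the 130 steps counted.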